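The 4-(methoxycarbonyl)phenyl member is drawn as `COC(=O)c1ccc([C@H:3]([CH3:5])[O:4][C:9](C)=[O:6])cc1>>COC(=O)c1ccc([CH:3]=[CH2:5])cc1.C[C:9](=[O:4])[OH:6]`, and the methoxymethyl member as `COC[C@H:3]([CH3:5])[O:4][C:9](C)=[O:6]>>COC[CH:3]=[CH2:5].C[C:9](=[O:4])[OH:6]`. Taken from left to right as drawn, the one reaction is an ester pyrolysis (syn elimination of an acid from a carboxylic or carbonic ester) and so is the other.

In both members the reacting core is the same: C3 carries one hydrogen, the methyl carbon C5 and the ester oxygen O4, and O4 is bonded to the carbonyl carbon C9, whose doubly bonded oxygen is O6 and which also bears a methyl group. H5 is one of the three hydrogens on C5. Each left-hand side is a single molecule, this ester; each right-hand side is two molecules, a terminal alkene and acetic acid, and the acid is the same molecule in both members. The new bond on the right-hand side is H5-O6, and H5-C5 and C3-O4 are gone. C5-C3 rises to a double bond, the alkene of the right-hand side. O4-C9 rises to a double bond and C9-O6 drops to a single bond, so that in the acid O4 is the carbonyl oxygen and O6 the hydroxyl oxygen. The one group changed sits on C3, an atom whose bonds change, on each side: on the ester carbon at the left and on the alkene carbon at the right. In the 4-(methoxycarbonyl)phenyl member a benzene ring is bonded to C3 through one ring carbon, with the methoxycarbonyl group in the para position; in the methoxymethyl member a methylene carbon is bonded to C3 and carries the methoxy oxygen.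

Two reaction energies within 1.0 kcal/mol of each other are too close to call; otherwise the more negative one is named as the lower; the reaction energies compared are electronic ones, for the gas phase; the structures of reactants and products were optimised once, at B3LYP-D3(BJ)/def2-SVP, and both levels use them; either member's reaction energy is a difference between the separate, relaxed molecules of the two sides: right-hand side less left-hand side. For the reaction energy at B3LYP/def2-SVP the calculation returns 14.2 kcal/mol for the 4-(methoxycarbonyl)phenyl member and 19.4 kcal/mol for the methoxymethyl member, so that the 4-(methoxycarbonyl)phenyl member lies 5.2 kcal/mol lower. The reaction energies at B3LYP-D3(BJ)/def2-SVP are 19.0 kcal/mol (the 4-(methoxycarbonyl)phenyl member) and 24.4 kcal/mol (the methoxymethyl member): a difference of 5.4 kcal/mol, and the 4-(methoxycarbonyl)phenyl member lies lower. The difference, the methoxymethyl member's reaction energy less the 4-(methoxycarbonyl)phenyl member's, is itself a reaction energy: that of a formal exchange, the methoxymethyl member's reaction run forwards and the 4-(methoxycarbonyl)phenyl member's run backwards. On going from B3LYP/def2-SVP to B3LYP-D3(BJ)/def2-SVP the reaction energy of the 4-(methoxycarbonyl)phenyl member shifts by +4.8 kcal/mol, the one of the methoxymethyl member by +5.0 kcal/mol; with its sign, the difference is +5.2 kcal/mol before and +5.4 kcal/mol after the change, 0.2 kcal/mol apart. In this class, where 156 pairs of 168 reactions are counted, one reaction energy shifts by 4.5 kcal/mol and a pair's difference by 0.3 kcal/mol (median sizes); in eight pairs out of ten the difference changes by 1.0 kcal/mol at most; for the 85 pairs that can be ranked at B3LYP/def2-SVP, the ranking at B3LYP-D3(BJ)/def2-SVP is the same in 77, reversed in none and too close to call in 8; this pair was itself counted. Given a further pair from this class, the difference at B3LYP/def2-SVP serves as the estimate at B3LYP-D3(BJ)/def2-SVP, to within 1.0 kcal/mol eight times out of ten; the lower member stays the lower in 77 of 85 pairs that can be ranked; for a single reaction energy the median shift is 4.5 kcal/mol, two times the difference's 0.3 kcal/mol or more; agreement between the two settings is counted; the accuracy of either level is a separate matter. This pair's own difference changes by 0.2 kcal/mol between the two settings, within the rule's 1.0 kcal/mol; the ranking is the same both times: the 4-(methoxycarbonyl)phenyl member lies lower at B3LYP/def2-SVP and at B3LYP-D3(BJ)/def2-SVP.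

How often such an estimate holds was counted on some computed cases of the class; for further cases it may hold less often.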